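What did the forecaster have in hand? It could see the two structures, the bonds that change, the level and the medium. It could see no number of the calculation. I start where it started, with the drawing: `CC(C)/[N:1]=[C:4](\C)[O:9][c:2]1ccccc1>>CC(C)[N:1]([C:4](C)=[O:9])[c:2]1ccccc1`. As drawn, from left to right, this step is a Chapman rearrangement.

I read the left side. C2 is a ring carbon of the phenyl group, and it is bonded to O9. O9 is bonded to C4. C4 carries a methyl group and a double bond to N1. N1 carries the isopropyl group. Now the right side. C2 sits on N1, and O9 is a carbonyl oxygen on C4. So C2-N1 forms and C2-O9 breaks. C4-N1 drops to a single bond, and O9-C4 rises to a double bond. I commit to that reading.

Next, the forecaster's thinking. The forecaster pictured N1 attacking C2 in the manner of a nucleophilic addition to an arene. The forecaster reasoned that three things should push the barrier up. It expected the bare phenyl ring to offer no electron-withdrawing substituent for the negative charge building on it. It expected poor overlap in the cyclic geometry. It expected the isopropyl group on N1 to get in the way of the forming bond. It guessed one figure for the barrier on these three counts. The forecaster reasoned that C2 would pass through a roughly symmetric bridged arrangement. It guessed a length for each of the two bonds at the saddle point. It expected C2-O9 to come out similar to C2-N1 or slightly longer. It concluded that the transition state should be central.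

Now the calculation. Before any energy I fix the terms: barriers are counted from the minimum at the reactant end of the path; unless something else is named they are given in electronic energy, in the gas phase, at ωB97M-V/def2-TZVP//B3LYP-D3(BJ)/def2-SVP. I take the two ends of the path. The computed profile has a reaction energy in electronic energy between the minima at the two ends of the path at ωB97M-V/def2-TZVP//B3LYP-D3(BJ)/def2-SVP in the gas phase that comes to -15.9 kcal/mol. Then the top of the path. The calculation gives a barrier of 41.2 kcal/mol in electronic energy above the minimum at the reactant end of the path at ωB97M-V/def2-TZVP//B3LYP-D3(BJ)/def2-SVP in the gas phase. The blind forecast of 44.0 kcal/mol for the barrier in electronic energy above the minimum at the reactant end of the path at ωB97M-V/def2-TZVP//B3LYP-D3(BJ)/def2-SVP in the gas phase was 2.8 kcal/mol too high.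

I go to the saddle point itself. It carries a single imaginary frequency of 609i cm-1. Along the path the bonds change in one stage. The new bond comes up for inspection. The product side has C2-N1 measuring 1.44 Å at the product end of the path. The optimised saddle point has C2-N1 measuring 1.83 Å at the transition state. The forecast of 1.92 Å for C2-N1 was 0.09 Å too long, which counts as a hit.

Then the breaking bond. The reactant side has C2-O9 measuring 1.38 Å at the reactant end of the path. At the saddle point I find C2-O9 measuring 1.71 Å at the transition state. The forecast of 1.95 Å for C2-O9 was 0.24 Å too long. What moves in the mode? Of the stretching of the two forming and breaking bonds in the imaginary mode, C2-N1 makes up 45%.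

Lengths are settled, so I ask how far the bonding has come. One definition is needed: by bond order is meant the Wiberg bond order in the IAO basis, by charge the IAO charge, at B3LYP-D3(BJ)/def2-SVP. The saddle point has a bond order of 0.51 for C2-N1 at the transition state and a bond order of 0.57 for C2-O9. Around C4 the computed structure has a bond order of 1.27 for O9-C4 and a bond order of 1.56 for C4-N1. For O9 I set -0.33 e on O9 at the reactant end of the path beside -0.40 e on O9 at the transition state. For N1 I set -0.34 e on N1 at the reactant end of the path beside -0.24 e on N1 at the transition state. Now the progress of each bond. C2-N1 has covered 52% of the way to its product bond order. C2-O9 has covered 42% of the way to its product bond order. The two forming and breaking bonds have made 47% of their change in bond order on average. The pair comes with a synchronicity of 0.89 at the transition state. The blind forecast that the transition state would be central holds: the saddle point is central.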